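The reaction as drawn, `CC(=O)[C:4](=[CH2:1])[CH2:3][O:6][S@:8](C)=O>>CC(=O)[C:4]([CH2:1][S@@:8](C)(=O)=[O:6])=[CH2:3]`, puts an acetyl group on C4 and a methyl group on S8. The step drawn here, read from left to right, is a [2,3] rearrangement of an allyl sulfinate to an allyl sulfone.

What lies at each reacting atom in the reactant? C1 is a methylene end, joined to C4 by a double bond. C4 also bears C3, a methylene carbon bonded to O6. O6 links C3 to S8, and S8 holds a further oxygen by a double bond.

What does the product look like? S8 is bonded to C1, to the methyl group and to two oxygens, O6 and the other one, each by a double bond. C3 is now the methylene end, joined to C4 by a double bond.

Which bonds change? C1-S8 forms and C3-O6 breaks. C1-C4 drops to a single bond, C4-C3 rises to a double bond, and O6-S8 rises to a double bond.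

What shape do the reacting atoms take at the saddle point? They form a ring of five atoms.

Each barrier stands above the reactant at its lowest located minimum; the level is B3LYP-D3(BJ)/def2-SVP throughout, and the kind of energy is electronic; the geometries are those optimised in the gas phase, and a solvent model enters by single-point energies on them. This step's barrier is 33.0 kcal/mol in the gas phase and 31.2 kcal/mol in a conductor-like polarizable continuum model of toluene; the shift with the change of medium is -1.8 kcal/mol. Taking the 96 counted steps of the class together, this change of medium moves the barrier by -1.7 kcal/mol in the median; -2.4 kcal/mol to -1.4 kcal/mol covers eight of ten steps; this step is one of the counted; it lies within that span. For a further step that belongs to this class, take 1.7 kcal/mol off the value in the gas phase, and the result estimates that step's barrier in the conductor-like model of toluene; the margin on that is 0.7 kcal/mol, the farthest that the span runs from its median; the margin tells how well the one medium's barrier can stand in for the other's, nothing on the continuum model's accuracy. Worked through for this step, 33.0 kcal/mol less 1.7 kcal/mol equals 31.3 kcal/mol, beside 31.2 kcal/mol computed in the conductor-like model of toluene; the gap, 0.1 kcal/mol, lies inside the margin; without the 1.7 kcal/mol of the rule the gap is 1.8 kcal/mol.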